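Bonds to make and break in `C1C[C:8](=[CH2:2])[C:3]1=[CH2:9].c1coc([C:4](c2ccco2)=[S:1])c1>>c1coc([C:4]2(c3ccco3)[CH2:9][C:3]3=[C:8](CC3)[CH2:2][S:1]2)c1`: C9-C4 and C2-S1 form, while C9-C3, C8-C2 and C4-S1 each drop to a single bond and C3-C8 rises to a double bond.

The step drawn here, read from left to right, is a hetero-Diels-Alder reaction of a diene with a thiocarbonyl compound.

The diene is `[CH2:9]=[C:3]1CC[C:8]1=[CH2:2]`, a four-membered carbon ring whose neighbouring ring atoms C3 and C8 each carry an exocyclic methylene group: C9 on C3, C2 on C8. The other two ring positions are plain methylene groups. The diene's ends, C9 and C2, each bear two hydrogens and nothing else. The thiocarbonyl partner is `[S:1]=[C:4](c1ccco1)c1ccco1`: C4 is double-bonded to S1 and carries two furan rings, each attached through the ring carbon next to the oxygen. S1 has no substituent beyond C4. The two ends of the diene meet different atoms: C9 meets the carbon C4, and C2 meets the sulfur S1.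

The product has a new six-membered ring, made of S1, C4, C9, C3, C8 and C2, fused to the four-membered ring along C3-C8. C4 is now a saturated carbon bearing S1, C9 and both furan rings, and S1 is a ring thioether bridging C4 and C2.

Counted from the separated molecules: electronic energies, gas phase, geometries from B3LYP-D3(BJ)/def2-SVP throughout.

+3.3 kcal/mol: by so much this step's barrier moves from B3LYP-D3(BJ)/def2-SVP, 7.0 kcal/mol, to B3LYP-D3(BJ)/def2-TZVP, 10.3 kcal/mol.

Of its class 148 steps are computed alike: for them that move has a median of +3.6 kcal/mol, and eight of ten lie between +2.6 kcal/mol and +4.5 kcal/mol: this step lies inside that span.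

What carries over to a next step computed alike is the barrier at B3LYP-D3(BJ)/def2-SVP plus the class's median, with an allowance of 1.0 kcal/mol, as an estimate of the barrier at B3LYP-D3(BJ)/def2-TZVP: for eight of ten or more of the counted steps the allowance was enough.

If nothing is added, this step's barrier at B3LYP-D3(BJ)/def2-SVP is 3.3 kcal/mol off the one at B3LYP-D3(BJ)/def2-TZVP; counting the median in, the sum is 10.6 kcal/mol, the distance 0.3 kcal/mol: within the allowance.

The 148 steps counted include this step.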